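What does the barrier of this step come to in two kinds of calculation, where does it stand among its like, and what is to be allowed for on a next step of the same kind: `C[C:3](N)=[O:7].C/[N:1]=[CH:4]\C>>C[N:1]1[C:3](C)(N)[O:7][CH:4]1C`? This step is classed by the bonds that change in it: a carbon-nitrogen bond forms, a carbon-oxygen bond forms, a carbon-nitrogen double bond becomes a single bond and a carbon-oxygen double bond becomes a single bond; the other members are steps that start from two molecules, taken from a public data set and computed anew, that share this pattern. The sorting looks at the changing bonds and at which of them share an atom, at nothing beyond in the molecules; the members hold up to 9 non-hydrogen atoms.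

N1-C3 and C4-O7 are the two bonds to be made, while C3-O7 drops to a single bond and C4-N1 drops to a single bond. One molecule, `C[C:3](N)=[O:7]`, is acetamide: C3 is its carbonyl carbon and bears a methyl group and an amino group besides the double bond to O7, and O7 carries nothing else. The other, `C/[N:1]=[CH:4]\C`, is an imine: N1 bears a methyl group besides the double bond to C4, and C4 bears a methyl group and one hydrogen. Neither molecule carries a charge, and no atom of either lies in a ring as drawn. The reacting atoms at the saddle point form a ring of four atoms: N1, C3, O7 and C4. The product `C[N:1]1[C:3](C)(N)[O:7][CH:4]1C` is a saturated four-membered ring. C3 in it now bears O7 and N1 as ring neighbours beside the methyl and amino groups, and C4 bears O7 and N1 beside its methyl group and hydrogen.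

On geometries from B3LYP-D3(BJ)/def2-SVP throughout: electronic energies in the gas phase, with barriers from the separated molecules. +1.4 kcal/mol: by so much this step's barrier moves from B3LYP-D3(BJ)/def2-SVP, 47.2 kcal/mol, to ωB97M-V/def2-TZVP, 48.6 kcal/mol. The class's own record, 88 steps computed alike: a median move of +1.0 kcal/mol, eight of ten from -0.4 kcal/mol to +2.4 kcal/mol: this step lies inside that span. Here the allowance outweighs the class's median move, +1.0 kcal/mol; what carries over to a next step computed alike is the barrier at B3LYP-D3(BJ)/def2-SVP plus the class's median, with an allowance of 1.4 kcal/mol, as an estimate of the barrier at ωB97M-V/def2-TZVP: it held in eight of ten or more of these steps. Left as it stands, this step's 47.2 kcal/mol at B3LYP-D3(BJ)/def2-SVP lies 1.4 kcal/mol from its barrier at ωB97M-V/def2-TZVP; the class's median added gives a sum of 48.2 kcal/mol, 0.4 kcal/mol away: within the allowance. The 88 steps counted include this step.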